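`C/[CH:3]=[N:1]\[C:7](O)(O)[NH:2]C`

How does N2 get from C7 over to C3, and how high is the climb?

Good question, and we can take it slowly, beginning with the reactant and reading the arrow atom by atom: `C/[CH:3]=[N:1]\[C:7](O)(O)[NH:2]C>>C[CH:3]([N:1]=[C:7](O)O)[NH:2]C`. On the left, C3 carries a methyl group and a hydrogen and is double-bonded to N1. N1 is joined to C7. C7 carries two hydroxyl groups and N2, and N2 carries a hydrogen and a methyl group. On the right, N2 sits on C3, and the two hydroxyl groups are still on C7. N1 is bonded to C3 and to C7 on both sides of the arrow, so N2 moves between two neighbours of N1.

That gives four bonds to keep in view. N2-C3 forms and C7-N2 breaks. C3-N1 drops to a single bond, and C7-N1 rises to a double bond. At the transition state the reacting atoms form a ring of four atoms: N1, C3, N2 and C7.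

One convention for the numbers: what follows is electronic energy at B3LYP-D3(BJ)/def2-SVP in the gas phase wherever nothing else is named, with each barrier counted from the minimum at the reactant end of the path. And for the bonds, the bond orders are of Wiberg's kind, in the IAO basis.

In the reactant, C7 and N2 are bonded, while N2 and C3 are separate atoms. The two to watch along the path are N2-C3 and C7-N2. 1% into the stretch of the path in which the bonds change, the electronic energy at B3LYP-D3(BJ)/def2-SVP in the gas phase stands at 23.9 kcal/mol above the minimum at the reactant end of the path; N2-C3 is 2.35 Å long (bond order 0.06), C7-N2 is 1.49 Å long (0.94).

Where on this stretch does the transition state lie? The transition state lies at 34% of the stretch of the path in which the bonds change, and judged by how far the bond changes have come, the transition state is early.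

How high does it stand? The climb comes to a barrier of 46.5 kcal/mol in electronic energy above the minimum at the reactant end of the path at B3LYP-D3(BJ)/def2-SVP in the gas phase. Beside it stands a barrier of 46.6 kcal/mol in electronic energy above the minimum at the reactant end of the path at ωB97M-V/def2-TZVP//B3LYP-D3(BJ)/def2-SVP in the gas phase.

Which of N2-C3 and C7-N2 has come further at that saddle point? At the transition state, N2-C3 is further along than C7-N2.

And do the two bonds change together or one after the other? Along the path C7-N2 lags behind N2-C3. In numbers, N2-C3 is half changed at 33% of the stretch of the path in which the bonds change, and C7-N2 is half changed at 74% of that stretch. The path runs in two stages through a single transition state, with no minimum between them.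

Now turn to N2-C3 and C7-N2 once more. 100% into the stretch of the path in which the bonds change, the electronic energy at B3LYP-D3(BJ)/def2-SVP in the gas phase stands at 27.1 kcal/mol above the minimum at the reactant end of the path; N2-C3 is 1.49 Å long (bond order 0.96), C7-N2 is 2.16 Å long (0.12).

At 100% of that stretch the path is not yet at its end: the energy there lies 45.8 kcal/mol above the minimum at the product end of the path. For the step as drawn, the calculation finds a reaction energy of -18.7 kcal/mol in electronic energy between the minima at the two ends of the path at B3LYP-D3(BJ)/def2-SVP in the gas phase.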